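`CC(C)O[C:1](=[O:3])[CH:8]=[C:10]=[O:4].COC[CH:9]=[O:2]>>COC[C@H:9]1[O:3][C:1](OC(C)C)=[CH:8][C:10](=[O:4])[O:2]1`

`Cl[C:1]([CH:8]=[C:10]=[O:4])=[O:3].COC[CH:9]=[O:2]>>COC[C@H:9]1[O:3][C:1](Cl)=[CH:8][C:10](=[O:4])[O:2]1`

One class holds both reactions shown: taken from left to right as drawn, either one is a [4+2] cycloaddition of an alpha-oxoketene with a carbonyl compound to a 1,3-dioxin-4-one.

One group separates the two reactions: on C1 the isopropoxy member carries an isopropoxy group, attached through its oxygen, and the chloro member carries a chlorine atom. The left-hand side of each reaction holds two molecules. One is the alpha-oxoketene, in which C1 is double-bonded to O3 and singly bonded to C8, while C8 is double-bonded to C10 and C10 to O4. The other is an aldehyde with a methoxymethyl group on C9 and a double bond between C9 and O2. The right-hand side holds one molecule with a six-membered ring. That ring runs from C9 through O3, C1, C8, C10 and O2 and back to C9. O3-C9 forms and C10-O2 forms, and these new bonds close the ring. O3-C1 drops to a single bond. C8-C10 drops to a single bond. C9-O2 drops to a single bond. C1-C8 rises to a double bond. On both sides the changed group sits directly on C1, an atom whose bonds change: in the alpha-oxoketene C1 is the carbonyl carbon attached to C8, and in the ring C1 stands between O3 and C8.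

What is compared throughout is the electronic reaction energy in the gas phase; two reaction energies within 1.0 kcal/mol of each other are too close to call; otherwise the more negative one is named as the lower; reactants and products keep the structures optimised at B3LYP-D3(BJ)/def2-SVP, at whichever level their energy is computed; a reaction energy is, for both members, the difference between the separate, relaxed molecules of the two sides, left-hand side subtracted from right-hand side.

The isopropoxy member has a reaction energy of -22.5 kcal/mol at B3LYP-D3(BJ)/def2-SVP, the chloro member one of -23.0 kcal/mol; neither is named as the lower, since 0.5 kcal/mol is too close to call.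

At ωB97M-V/def2-TZVP the isopropoxy member shows a reaction energy of -20.5 kcal/mol, the chloro member one of -23.1 kcal/mol; the difference comes to 2.6 kcal/mol, and the lower value belongs to the chloro member.

The chloro member's reaction energy less the isopropoxy member's equals the energy of an exchange on paper, in which the chloro member's reaction runs forwards and the isopropoxy member's backwards.

The step from B3LYP-D3(BJ)/def2-SVP to ωB97M-V/def2-TZVP changes the reaction energy of the isopropoxy member by +2.0 kcal/mol and that of the chloro member by -0.1 kcal/mol; with its sign, the difference is -0.5 kcal/mol before and -2.6 kcal/mol after the change, 2.1 kcal/mol apart.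

The count for this class covers 824 pairs built from 468 reactions: a pair's difference changes by a median of 0.6 kcal/mol, against 1.3 kcal/mol for a reaction energy alone, both as sizes; in eight pairs out of ten the change is 1.4 kcal/mol or less; of 551 pairs with a lower member at B3LYP-D3(BJ)/def2-SVP, that member is still the lower at ωB97M-V/def2-TZVP in 472, the other one in 1, and the call is too close in 78; the pairs counted for the class include this pair.

Given a further pair from this class, the difference at B3LYP-D3(BJ)/def2-SVP is kept as the estimate at ωB97M-V/def2-TZVP, with 1.4 kcal/mol either way covering eight cases out of ten; of the 551 ranked pairs the ranking survives in 472; one reaction energy alone shifts by 1.3 kcal/mol in the median, at least double the 0.6 kcal/mol of a difference; whether either level is right in itself, these counts do not say.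

This pair: a change of 2.1 kcal/mol in the difference, outside the 1.4 kcal/mol that covers eight pairs in ten; at B3LYP-D3(BJ)/def2-SVP no lower member can be named, while at ωB97M-V/def2-TZVP the chloro member lies lower.

How often such an estimate holds was counted on some computed cases of the class; for further cases it may hold less often.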